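What sits on the reacting atoms? In the azide `Fc1ccc([N:6]=[N+:8]=[N-:1])cc1`, N6 bears a para-fluorophenyl group and N1 is the terminal nitrogen. In the alkene `C[C:5](C)=[CH:9][N+](=O)[O-]`, C5 bears two methyl groups, while C9 bears a nitro group and one hydrogen.

What do the two molecules become? Drawn in full, the step is `Fc1ccc([N:6]=[N+:8]=[N-:1])cc1.C[C:5](C)=[CH:9][N+](=O)[O-]>>C[C:5]1(C)[N:1]=[N:8][N:6](c2ccc(F)cc2)[C@H:9]1[N+](=O)[O-]`. As drawn, from left to right, this step is a 1,3-dipolar cycloaddition of an azide to an alkene.

Which bonds change? Two bonds form, N6-C9 and N1-C5. C9-C5 drops to a single bond, and so does N6-N8. The product ring holds five atoms: N1, N8, N6, C9 and C5. The fluorophenyl group stays on N6, the nitro group stays on C9, and C5 keeps both methyl groups.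

What might one expect from these structures? The forecaster reasoned, mistakenly, that the nitro group should make C9 the electrophilic end of the alkene, when that end is in fact C5. It also mistook the terminal nitrogen N1 for the azide's nucleophilic end, which is the substituted nitrogen N6, and reasoned that N1 should then prefer C9. The forecaster judged the drawn pairing to be electronically less favoured. The two methyl groups on C5 were expected to raise the barrier through contact with the incoming N1. They were also expected, mistakenly, to cost the alkene its conjugation with the nitro group; it is the cycloaddition itself that ends that conjugation.

And the end of the path? The forecaster reasoned that two sigma bonds replacing two pi bonds should release energy. It expected the azide to be a high-energy starting point. It expected the methyl and nitro groups on neighbouring saturated carbons to eat into the gain.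

How high is the climb in the calculation? For this text, here the level is ωB97M-V/def2-TZVP//B3LYP-D3(BJ)/def2-SVP in the gas phase, energies are told in electronic energy and a barrier is measured from the separated molecules, save where something else is named. The saddle point stands at a barrier of 19.8 kcal/mol above the separated molecules, in electronic energy at ωB97M-V/def2-TZVP//B3LYP-D3(BJ)/def2-SVP in the gas phase. The blind forecast of 22.0 kcal/mol for the barrier in electronic energy above the separated molecules at ωB97M-V/def2-TZVP//B3LYP-D3(BJ)/def2-SVP in the gas phase lies 2.2 kcal/mol over the calculated value.

What does the same saddle point give at other levels? With the saddle point and the minima on both sides kept as optimised at B3LYP-D3(BJ)/def2-SVP, the barrier in electronic energy above the separated molecules in the gas phase comes to 13.7 kcal/mol at B3LYP-D3(BJ)/def2-SVP, 22.3 kcal/mol at B3LYP/6-31G(d), 16.8 kcal/mol at M06-2X/6-31G(d), 17.6 kcal/mol at PBE0-D3(BJ)/def2-TZVP and 19.8 kcal/mol at ωB97M-V/def2-TZVP.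

How does each single-point level stand against the level of the geometry? With B3LYP-D3(BJ)/def2-SVP as the reference, B3LYP/6-31G(d)//B3LYP-D3(BJ)/def2-SVP gives a barrier, counted from the separated molecules, that is 8.6 kcal/mol higher, in electronic energy in the gas phase. Next comes the second hybrid: with B3LYP-D3(BJ)/def2-SVP as the reference, M06-2X/6-31G(d)//B3LYP-D3(BJ)/def2-SVP gives a barrier, counted from the separated molecules, that is 3.1 kcal/mol higher, in electronic energy in the gas phase. The third comparison is this: with B3LYP-D3(BJ)/def2-SVP as the reference, PBE0-D3(BJ)/def2-TZVP//B3LYP-D3(BJ)/def2-SVP gives a barrier, counted from the separated molecules, that is 3.9 kcal/mol higher, in electronic energy in the gas phase.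

What does a surrounding continuum do to the barrier? The barrier, counted from the separated molecules, rises by 2.3 kcal/mol on the way from the gas phase into a conductor-like polarizable continuum model of acetonitrile, at B3LYP-D3(BJ)/def2-SVP, in electronic energy, and the barrier, counted from the separated molecules, rises by 1.2 kcal/mol on the way from the gas phase into the SMD (solvation model based on density) continuum model of acetonitrile, at B3LYP-D3(BJ)/def2-SVP, in electronic energy. With the other solvent, the barrier, counted from the separated molecules, rises by 1.3 kcal/mol on the way from the gas phase into a conductor-like polarizable continuum model of toluene, at B3LYP-D3(BJ)/def2-SVP, in electronic energy. Its second model completes the set: the barrier, counted from the separated molecules, moves by 0.7 kcal/mol on the way from the gas phase into the SMD (solvation model based on density) continuum model of toluene, at B3LYP-D3(BJ)/def2-SVP, in electronic energy: the two values count as about the same.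

Where does the step lead? The path ends with a reaction energy that comes to -27.7 kcal/mol between the minima at the two ends of the path, in electronic energy at ωB97M-V/def2-TZVP//B3LYP-D3(BJ)/def2-SVP in the gas phase. The geometry's own level has a reaction energy that comes to -20.6 kcal/mol between the minima at the two ends of the path, in electronic energy at B3LYP-D3(BJ)/def2-SVP in the gas phase. The step also has a reaction energy that comes to -33.3 kcal/mol between the separate, relaxed molecules of the two sides, in electronic energy at ωB97M-V/def2-TZVP//B3LYP-D3(BJ)/def2-SVP in the gas phase. The blind forecast of -30.0 kcal/mol for the reaction energy in electronic energy between the separate, relaxed molecules of the two sides at ωB97M-V/def2-TZVP//B3LYP-D3(BJ)/def2-SVP in the gas phase lies 3.3 kcal/mol over the calculated value.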